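`CC(C)(C)[C+]([CH:5]=[CH2:1])[CH:7]=[CH2:3]`

Look at the two cations and start with what they share. In both, a chain of five carbons runs from the methylene end C1 through C5, a central carbon and C7 to the methylene end C3, and the central carbon bears the formal positive charge. In both, C1-C3 forms, C1-C5 drops to a single bond, and C7-C3 drops to a single bond as well. The product in each case holds a five-membered ring.

What differs, then? One group on the central carbon: `[CH2:1]=[CH:5][C+]([CH:7]=[CH2:3])C(C)(C)C` carries the tert-butyl group there, and `[CH2:1]=[CH:5][C+]([CH:7]=[CH2:3])C(=O)C(F)(F)F` carries the trifluoroacetyl group. Where does that group stand relative to the reacting atoms? The central carbon is bonded to C5 and C7, and these two stand between it and the ends C1 and C3 that join.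

Put the open questions plainly. What does the swap do to the barrier? What does it do at the transition state? And where does each step end?

You need a convention for the energies: unless something else is named, an energy here is an electronic energy at ωB97M-V/def2-TZVP on geometries from B3LYP-D3(BJ)/def2-SVP in the gas phase, and a barrier is counted from the reactant at its lowest located minimum. Take the barrier: from the tert-butyl member to the trifluoroacetyl member the barrier in electronic energy above the reactant at its lowest located minimum at ωB97M-V/def2-TZVP//B3LYP-D3(BJ)/def2-SVP in the gas phase goes down by 2.4 kcal/mol, from 6.7 kcal/mol to 4.3 kcal/mol.

Now open up each transition state. By bond order is meant the Wiberg bond order in the IAO basis, by charge the IAO charge, at B3LYP-D3(BJ)/def2-SVP. C1-C3 is the one bond that forms, and that is where to begin. How far has it come? Here you compare the two members: the share of its change in bond order that C1-C3 has made at the transition state of the trifluoroacetyl member, 24%, is smaller than that at the transition state of the tert-butyl member, 32%. The transition state is early in both members.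

What sits on the two ends of the new bond? The charge on C1 at the transition state of the tert-butyl member, -0.17 e, is more negative than that at the transition state of the trifluoroacetyl member, -0.14 e. The other end carries a charge of -0.16 e on C3 at the transition state of the tert-butyl member, set beside a charge of -0.14 e on C3 at the transition state of the trifluoroacetyl member.

Past the saddle point, both cations arrive at the ring, with the positive charge drawn on C5 and a double bond between the central carbon and C7. Where does that leave the energy? The reaction energy in electronic energy between the separate, relaxed molecules of the two sides at ωB97M-V/def2-TZVP//B3LYP-D3(BJ)/def2-SVP in the gas phase for the trifluoroacetyl member, -28.0 kcal/mol, is lower than that for the tert-butyl member, -22.2 kcal/mol.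

Finally, look at the pair of barriers again: the barrier in electronic energy above the reactant at its lowest located minimum at B3LYP-D3(BJ)/def2-SVP in the gas phase for the tert-butyl member, 7.8 kcal/mol, is higher than that for the trifluoroacetyl member, 6.4 kcal/mol.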